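Start with what sits on the reacting atoms in `[N-:7]=[N+:9]=[O:2].CC[C:3]1=[CH:6]CCCC1>>CC[C@:3]12CCCC[C@H:6]1[N:7]=[N:9][O:2]2`. C3 carries the ethyl group and a ring methylene, while C6 carries one hydrogen and a ring methylene. Both carbons belong to a six-membered ring, and the double bond joins them. In the other partner, N7 and O2 are the two ends of the chain, with N9 in the middle.

What must change? The new bonds are O2-C3 and N7-C6. C3-C6 drops to a single bond, and so does O2-N9. The product holds a five-membered ring fused to the six-membered one.

The step drawn here, read from left to right, is a 1,3-dipolar cycloaddition of nitrous oxide to an alkene.

How high should the climb be? The forecaster reasoned that nitrous oxide is a reluctant dipole with low frontier orbitals. The dipole would have to bend strongly to reach the cyclic arrangement, and that cost should come before the new bonds pay back. The alkyl groups on the alkene should help only slightly. So the forecaster expected a barrier above those of richer dipoles.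

And the energy of the whole step? The forecaster reasoned that trading two pi bonds for two sigma bonds should release energy, but it thought the weak new ring would give some of that back.

One convention first: unless something else is named, barriers are counted from the separated molecules and given in electronic energy, in the gas phase, at ωB97M-V/def2-TZVP//B3LYP-D3(BJ)/def2-SVP. The calculation finds a barrier of 28.7 kcal/mol in electronic energy above the separated molecules at ωB97M-V/def2-TZVP//B3LYP-D3(BJ)/def2-SVP in the gas phase. The blind forecast of 30.0 kcal/mol for the barrier in electronic energy above the separated molecules at ωB97M-V/def2-TZVP//B3LYP-D3(BJ)/def2-SVP in the gas phase lies 1.3 kcal/mol over the calculated value and counts as a hit.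

Where else can you start the count? The two partners can also rest together in a complex, the minimum at the reactant end of the path. That start yields a barrier of 32.3 kcal/mol in electronic energy above the complex of the two partners at ωB97M-V/def2-TZVP//B3LYP-D3(BJ)/def2-SVP in the gas phase.

Now make the same comparison at the level that produced the geometries. Counted from the complex of the two partners the barrier in electronic energy at B3LYP-D3(BJ)/def2-SVP in the gas phase is 5.0 kcal/mol higher than counted from the separated molecules. One caution: in a basis of this size each partner borrows the other's basis functions once the two are close, which lowers the complex and the transition state by a few kcal/mol against the separated molecules (basis-set superposition).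

What do you get if you keep the geometries and change the level? On the geometries optimised at B3LYP-D3(BJ)/def2-SVP, the saddle point's and those of the minima on both sides, the barrier in electronic energy above the separated molecules in the gas phase comes to 23.2 kcal/mol at B3LYP-D3(BJ)/def2-SVP, 27.7 kcal/mol at M06-2X/6-311+G(d,p), 28.0 kcal/mol at ωB97X-D/6-311+G(d,p), 27.9 kcal/mol at ωB97X-D/def2-SVP and 28.7 kcal/mol at ωB97M-V/def2-TZVP.

Take the shifts one at a time. Set against B3LYP-D3(BJ)/def2-SVP, M06-2X/6-311+G(d,p)//B3LYP-D3(BJ)/def2-SVP raises the barrier, counted from the separated molecules, by 4.5 kcal/mol; both barriers are in electronic energy in the gas phase. Set against B3LYP-D3(BJ)/def2-SVP, ωB97X-D/6-311+G(d,p)//B3LYP-D3(BJ)/def2-SVP raises the barrier, counted from the separated molecules, by 4.8 kcal/mol; both barriers are in electronic energy in the gas phase. Set against B3LYP-D3(BJ)/def2-SVP, ωB97X-D/def2-SVP//B3LYP-D3(BJ)/def2-SVP raises the barrier, counted from the separated molecules, by 4.7 kcal/mol; both barriers are in electronic energy in the gas phase.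

Where does the step lead? The path has a -2.5 kcal/mol reaction energy in electronic energy between the minima at the two ends of the path at B3LYP-D3(BJ)/def2-SVP in the gas phase. The step shows a -9.3 kcal/mol reaction energy in electronic energy between the minima at the two ends of the path at ωB97M-V/def2-TZVP//B3LYP-D3(BJ)/def2-SVP in the gas phase. The two sides come to a -13.7 kcal/mol reaction energy in electronic energy between the separate, relaxed molecules of the two sides at ωB97M-V/def2-TZVP//B3LYP-D3(BJ)/def2-SVP in the gas phase. The blind forecast of -20.0 kcal/mol for the reaction energy in electronic energy between the separate, relaxed molecules of the two sides at ωB97M-V/def2-TZVP//B3LYP-D3(BJ)/def2-SVP in the gas phase lies 6.3 kcal/mol under the calculated value.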